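`CC[C:3]#[N:4].CC(C)[NH:9][OH:6]`

Two bonds have to be made here, N9-C3 and H6-N4, and one has to be given up, O6-H6. The partners are the nitrile `CCC#N` and the hydroxylamine `CC(C)NO`; with labels the whole change is `CC[C:3]#[N:4].CC(C)[NH:9][OH:6]>>CC/[C:3](=[N:4]/[H])[N@H+:9](C(C)C)[O-:6]`.

Reading the drawn structures, N9 of the hydroxylamine carries an isopropyl group, a hydrogen and the hydroxyl oxygen O6. It attaches to the nitrile carbon C3, which keeps its ethyl group. H6 sits on O6 at the start and ends on the nitrile nitrogen N4. In the product `[H]/[N:4]=[C:3](/CC)[N@@H+:9]([O-:6])C(C)C` N9 has four substituents and a formal positive charge, O6 has a formal negative charge, and the triple bond C3-N4 is drawn as a double bond. All of this happens in the same step, through a single saddle point.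

The saddle point and the minima on both sides of it were optimised at B3LYP-D3(BJ)/def2-SVP in the gas phase. Every other level is a single point on those geometries. What I want to know before trusting a barrier like this is plain enough. How high is the climb from the two free molecules? What number does each of the other levels put on it? How many kilocalories lie between each of them and the geometry's own level?

A word on conventions comes before any energy: what follows is electronic energy at B3LYP-D3(BJ)/def2-SVP in the gas phase wherever nothing else is named, with each barrier counted from the separated molecules.

For this addition, the barrier in electronic energy above the separated molecules in the gas phase, always with the saddle point and the minima on both sides as optimised at B3LYP-D3(BJ)/def2-SVP, comes to 9.0 kcal/mol at B3LYP-D3(BJ)/def2-SVP, 15.9 kcal/mol at B3LYP/def2-SVP, 16.9 kcal/mol at M06-2X/def2-TZVP and 17.1 kcal/mol at ωB97M-V/def2-TZVP.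

The dispersion term has an entry of its own: at B3LYP-D3(BJ)/def2-SVP, in electronic energy, the D3(BJ) dispersion term lowers the barrier, counted from the separated molecules, by 6.9 kcal/mol.

Next come the two levels with the triple-zeta basis, each set against the geometry's own level. For the earlier-named of them, going from B3LYP-D3(BJ)/def2-SVP to M06-2X/def2-TZVP//B3LYP-D3(BJ)/def2-SVP, in electronic energy in the gas phase, raises the barrier, counted from the separated molecules, by 7.9 kcal/mol. For the other, going from B3LYP-D3(BJ)/def2-SVP to ωB97M-V/def2-TZVP//B3LYP-D3(BJ)/def2-SVP, in electronic energy in the gas phase, raises the barrier, counted from the separated molecules, by 8.1 kcal/mol.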